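`C[C:2](=[O:8])/[CH:4]=[C:1](/c1ccccc1F)[CH3:6]`

An ortho-fluorophenyl ring sits on C1, next to the methyl carbon C6 that carries H6, and a second methyl group sits on the carbonyl carbon C2, in the step drawn as `C[C:2](=[O:8])/[CH:4]=[C:1](/c1ccccc1F)[CH3:6]>>C/[C:2]([OH:8])=[CH:4]/[C:1](c1ccccc1F)=[CH2:6]`. The step drawn here, read from left to right, is a [1,5] sigmatropic shift of hydrogen from a methyl group, cis to the carbonyl group, to the oxygen of an enone or enal, giving a dienol. The reactant `C[C:2](=[O:8])/[CH:4]=[C:1](\[CH3:6])c1ccccc1F` is a methyl ketone whose carbonyl carbon C2 is joined through C4 to the alkene carbon C1, with O8 as its carbonyl oxygen. The product `[CH2:6]=[C:1](/[CH:4]=[C:2](/C)[OH:8])c1ccccc1F` is an isomer of it, a dienol with a hydroxyl group on C2 and a terminal methylene group at C6. The H6-O8 bond forms and the H6-C6 bond breaks; C6 carries two hydrogens on the product side, where the reactant has three. The drawn double bonds change places as well: C6-C1 rises to a double bond, C1-C4 drops to a single bond, C4-C2 rises to a double bond, and C2-O8 drops to a single bond. The double bond between C4 and C2 is drawn with O8 cis to C1. The fluorinated ring on C1 stands at an inner carbon of the diene, and the hydroxyl group and the methyl group share its opposite end, C2. Throughout this class one molecule becomes another; the level is B3LYP-D3(BJ)/def2-SVP in the gas phase, for geometries and harmonic frequencies too; both reaction energies are differences between the reactant and the product, each at its lowest located minimum, product side less reactant side; 298.15 K, every species an ideal gas at 1 atm. This step has an electronic reaction energy of 10.3 kcal/mol; in free energy it stands at 11.7 kcal/mol: a correction of +1.4 kcal/mol. The number of molecules stays the same, so translation and nearly all rotation carry over: the entropy term alone comes to +1.1 kcal/mol; the rest of the correction, +0.3 kcal/mol, is zero-point energy and thermal enthalpy. Leaving the class aside and counting all 14,077 computed steps in which one molecule becomes another, none larger than 26 non-hydrogen atoms, the median correction is 0.0 kcal/mol, four in five from -1.7 kcal/mol to +2.8 kcal/mol; where no class is known, nothing is added to the electronic reaction energy; keep a margin of 2.8 kcal/mol. For the 153 steps counted in this class alone the correction has a median of +1.3 kcal/mol and spans +0.9 kcal/mol to +1.9 kcal/mol in four cases of five; this step's own correction lies inside that range. On a further step of the class the estimate of the reaction energy in free energy is its electronic reaction energy plus 1.3 kcal/mol, give or take 0.6 kcal/mol, that range's farthest reach from its median; such a margin covers the correction alone and says nothing of how accurate either reaction energy is. This step by the coarser rule: 10.3 kcal/mol unchanged, against 11.7 kcal/mol from the calculation, a gap of 1.4 kcal/mol, inside that rule's margin of 2.8 kcal/mol. The class's rule, worked likewise: 10.3 kcal/mol plus 1.3 kcal/mol gives 11.6 kcal/mol, 0.1 kcal/mol from the computed 11.7 kcal/mol, inside the class's margin of 0.6 kcal/mol; on this step the class's rule is the closer of the two.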